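What does this step do to its atoms, and how far does its barrier depend on the calculation behind it?

Take the drawing first, `CC(=O)N(C)[CH2:4][CH2:3][Se@@:5](C)=[O:2]>>CC(=O)N(C)[CH:4]=[CH2:3].C[Se:5][OH:2]`: on the left, C4 sits on an amide nitrogen and C3 sits on selenium. As drawn, from left to right, this step is a selenoxide syn elimination.

Now let us go through the reactant group by group. The nitrogen bears three groups: an acetyl group, a methyl group and the two-carbon chain that holds C4 and C3. C4 and C3 are both methylene carbons joined by a single bond, and H4 is one of the two hydrogens on C4. Se5 stands at the other end of that chain. It bears C3, a methyl group and O2, the drawing gives O2 a double bond to Se5, and Se5 is drawn as a stereocentre. The reactant is one neutral molecule, with the amide at one end and the selenoxide group at the other, and both O2 and H4 belong to it.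

Which bonds change? In this one step there are five changes. H4-C4 breaks and H4-O2 forms: the hydrogen leaves carbon and ends on oxygen. C3-Se5 breaks, and selenium parts from the chain. C4-C3 rises to a double bond, and Se5-O2 drops to a single bond. The acetyl group, the methyl group on nitrogen and the methyl group on selenium stand outside these changes.

The right side holds two molecules. One is an amide with a new double bond between C4 and C3: C4 now bears one hydrogen besides the nitrogen, and C3 is a methylene end. In the other, Se5 bears only its methyl group and O2, and O2 now bears the former H4.

Electronic energies in the gas phase, barriers from the reactant at its lowest located minimum; both levels on geometries from B3LYP-D3(BJ)/def2-SVP. This step's barrier reads 18.0 kcal/mol at B3LYP-D3(BJ)/def2-SVP and 24.9 kcal/mol at ωB97M-V/def2-TZVP, a move by +6.9 kcal/mol. Eight of ten of the 35 steps of its class computed alike show a move between +6.2 kcal/mol and +8.5 kcal/mol, with a median of +7.7 kcal/mol: this step lies inside that span. A next step of this class computed alike: its barrier at B3LYP-D3(BJ)/def2-SVP plus the class's median, give or take 1.5 kcal/mol, is what to expect at ωB97M-V/def2-TZVP: it held in eight of ten or more of these steps. This step's own sum, 25.7 kcal/mol, misses its barrier at ωB97M-V/def2-TZVP by 0.8 kcal/mol: within the allowance; taken as it is, the barrier at B3LYP-D3(BJ)/def2-SVP misses that at ωB97M-V/def2-TZVP by 6.9 kcal/mol; this step is itself among the 35 steps counted.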